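In `CC[C@:1](C)([C:5]#[CH:7])[OH:2]>>CC[C:1](C)=[C:5]=[CH:7][OH:2]`, the bond O2-C7 has to be made and the bond C1-O2 has to be broken. What changes in this step is this: a carbon-oxygen bond forms, a carbon-oxygen bond breaks, a carbon-carbon single bond becomes a double bond and a carbon-carbon triple bond becomes a double bond; the class of this step holds steps that start from one molecule, taken from two public data sets and computed anew, that share one pattern of such changes with it. The sorting looks at the changing bonds and at which of them share an atom, at nothing beyond in the molecule; the members hold up to 8 non-hydrogen atoms. The reactant is a tertiary alcohol whose carbinol carbon C1 is a stereocentre. C1 carries four different groups: a methyl group, an ethyl group, the hydroxyl group through O2, and an ethynyl group through C5. The ethynyl group is a terminal alkyne: C5 is bonded to C1 and triply bonded to C7, and C7 bears one hydrogen. O2 bears one hydrogen and is bonded to C1 alone. In the step, O2 passes from C1 to C7, the terminal carbon of the alkyne. At the saddle point the reacting atoms C1, O2, C7 and C5 form a ring of four atoms. C5-C7 drops from a triple to a double bond, and C1-C5 rises to a double bond. The product is an allene, with the cumulated double bonds C1-C5 and C5-C7 and the new O2-C7 bond: C1 now bears the methyl and ethyl groups and no oxygen, and C7 bears hydrogen and the hydroxyl group. Counted from the minimum at the reactant end of the path: electronic energies, gas phase, geometries from B3LYP-D3(BJ)/def2-SVP throughout. Between B3LYP-D3(BJ)/def2-SVP and ωB97M-V/def2-TZVP this step's barrier moves by +0.1 kcal/mol: from 63.4 kcal/mol to 63.5 kcal/mol. Its class, 34 steps computed alike, has a median of +0.1 kcal/mol for that change, with eight of ten from -0.8 kcal/mol to +3.0 kcal/mol: this step lies inside that span. A small median move, +0.1 kcal/mol: the allowance is what to mind; for a next step computed alike expect the barrier at ωB97M-V/def2-TZVP within 2.9 kcal/mol of its barrier at B3LYP-D3(BJ)/def2-SVP plus the class's median: eight of ten or more of the counted steps lay inside. This step's own barriers, 63.4 kcal/mol at B3LYP-D3(BJ)/def2-SVP and 63.5 kcal/mol at ωB97M-V/def2-TZVP, differ by 0.1 kcal/mol; once the median is added the distance is 0.0 kcal/mol (the sum: 63.5 kcal/mol): within the allowance. The 34 steps counted include this step.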